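`[CH:9]#[N+:8][O-:4].C1C[C:1](=[O:2])C1>>C1C[C:1]2(C1)[O:4][N:8]=[CH:9][O:2]2`

`Cl[C:9]#[N+:8][O-:4].C1C[C:1](=[O:2])C1>>Cl[C:9]1=[N:8][O:4][C:1]2(CCC2)[O:2]1`

Taken from left to right as drawn, the one reaction is a 1,3-dipolar cycloaddition of a nitrile oxide to a carbonyl group and so is the other.

Both reactions have the same ketone on the left-hand side, its carbonyl carbon C1 double-bonded to O2 and part of a four-membered ring. Beside that ketone stands a nitrile oxide, a chain of C9, N8 and O4 with C9 triple-bonded to N8, a positive charge on N8 and a negative charge on O4. The right-hand side of each reaction is one uncharged molecule: a five-membered ring of C1, O2, C9, N8 and O4, with C1 shared with the four-membered ring. Two bonds form, C9-O2 and O4-C1. C9-N8 drops to a double bond, and O2-C1 drops to a single bond. The changed group sits on C9, an atom whose bonds change, on both sides: a hydrogen atom in the hydrogen member, a chlorine atom in the chloro member.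

The reaction energies compared are electronic ones, from the single level B3LYP-D3(BJ)/def2-SVP; structures are not part of the comparison: reactants and products are the gas-phase ones in both media; either member's reaction energy is a difference between the separate, relaxed molecules of the two sides: right-hand side less left-hand side; reaction energies are ranked with their signs, the more negative being the lower, and not ranked at 1.0 kcal/mol or less apart.

In the gas phase, -30.9 kcal/mol is computed as the reaction energy of the hydrogen member, -38.6 kcal/mol as that of the chloro member; the two differ by 7.7 kcal/mol, with the chloro member the lower.

The reaction energies in a conductor-like polarizable continuum model of acetonitrile are -28.0 kcal/mol (the hydrogen member) and -35.7 kcal/mol (the chloro member); the chloro member's reaction energy is the lower of the two, by 7.7 kcal/mol.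

The chloro member's reaction energy less the hydrogen member's equals the energy of an exchange on paper, in which the chloro member's reaction runs forwards and the hydrogen member's backwards.

As the medium changes, the hydrogen member's reaction energy shifts by +2.9 kcal/mol, the chloro member's by +2.9 kcal/mol: the difference stays at -7.7 kcal/mol, the same to the tenth.

For this class the count runs over 42 pairs, which draw on 42 reactions: a reaction energy shifts by 2.7 kcal/mol in the median, a difference by 0.4 kcal/mol (sizes only); eight in ten differences change by 0.7 kcal/mol at most; 40 pairs can be ranked in the gas phase, and in the conductor-like model of acetonitrile the ranking is unchanged in 37, reversed in none and lost, as too close, in 3; this pair was itself counted.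

If a further pair from the class is to be judged, the difference in the conductor-like model of acetonitrile can be put equal to the one in the gas phase, a rule that is off by 0.7 kcal/mol or less eight times out of ten; of the 40 ranked pairs the ranking survives in 37; one reaction energy alone shifts by 2.7 kcal/mol in the median, at least double the 0.4 kcal/mol of a difference; the accuracy of the continuum model is not what these counts test.

The rule holds exactly here: the difference is the same to the tenth at both settings; the ranking is the same both times: the chloro member lies lower in the gas phase and in the conductor-like model of acetonitrile.

How often such an estimate holds was counted on some computed cases of the class; for further cases it may hold less often.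

On the same geometries the more reliable ωB97M-V/def2-TZVP gives gas-phase reaction energies of -37.4 kcal/mol for the hydrogen member and -46.7 kcal/mol for the chloro member.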